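`FC(F)(F)c1ccc([C:3]2=[C:7](Cl)[CH2:6][C:8](=[O:5])[CH2:2]2)cc1`

The bonds to look for are C6-C8 and C2-C8, and the reaction that holds them is this: `FC(F)(F)c1ccc([C:3]2=[C:7](Cl)[CH2:6][C:8](=[O:5])[CH2:2]2)cc1>>[O+:5]#[C-:8].FC(F)(F)c1ccc([C:3]([C:7](Cl)=[CH2:6])=[CH2:2])cc1`. The step drawn here, read from left to right, is a cheletropic loss of carbon monoxide from a cyclic ketone to a diene. The starting material is a ketone built on a five-membered ring of carbon atoms, and that ring also holds one carbon-carbon double bond. Going round it from the carbonyl carbon, C8 carries O5 by a double bond and is joined to the methylene carbon C6. C6 is joined to C7, C7 is joined to C3 by the ring double bond, C3 is joined to the methylene carbon C2, and C2 closes the ring back to C8. C7 carries a chlorine atom. C3 carries a benzene ring, and the trifluoromethyl group stands para to C3 on that benzene ring. C2 and C6 each bear two hydrogens and no other substituent, so the two methylene carbons flank the carbonyl carbon, while the chlorine and the aryl group stand on the two neighbouring alkene carbons across the ring.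

Two bonds break in this step, C6-C8 and C2-C8, the two ring bonds at the carbonyl carbon. No bond forms between atoms that were unconnected on the left. The other four changes are changes of order: C6-C7 rises to a double bond, C3-C2 rises to a double bond, C7-C3 drops to a single bond, and C8-O5 rises to a triple bond. The bonds to chlorine, to hydrogen and to the aryl group stay as drawn. The right-hand side holds two molecules. One is carbon monoxide, drawn with a formal negative charge on C8 and a formal positive charge on O5. The other is the open-chain diene, and its new features are the two methylene ends, C6 on the chlorine-bearing C7 and C2 on the aryl-bearing C3.

B3LYP-D3(BJ)/def2-SVP for energies, geometries and harmonic frequencies alike, an ideal gas at 298.15 K and 1 atm; in this class one molecule passes through the saddle point, and barriers count from the reactant at its lowest located minimum. A Gibbs free energy of activation adds to the electronic barrier the changes in zero-point energy, thermal enthalpy and, times minus the temperature, entropy. In electronic energy 56.9 kcal/mol, in free energy 53.8 kcal/mol: this reaction's correction comes to -3.1 kcal/mol. By itself the entropy term is -0.7 kcal/mol: on one molecule's way to the saddle point, translation and nearly all rotation stay as they were. In the 383 reactions counted for this class the median correction is -3.0 kcal/mol, four in five from -3.6 kcal/mol to -2.4 kcal/mol; here it lies inside that range. A margin of 0.6 kcal/mol around the electronic barrier less 3.0 kcal/mol took in at least four in five of these reactions: keep it for a further reaction. Here: 53.9 kcal/mol with the median correction, 53.8 kcal/mol by the calculation: 0.1 kcal/mol apart, inside the margin.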